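`CCOC(=O)[C:8]#[N+:4][O-:5].C/[CH:3]=[CH:2]/C=O`

The ring in which the bonds change at the saddle point holds five reacting atoms, C8, N4, O5, C3 and C2, and they come from the two molecules of `CCOC(=O)[C:8]#[N+:4][O-:5].C/[CH:3]=[CH:2]/C=O>>CCOC(=O)[C:8]1=[N:4][O:5][C@@H:3](C)[C@@H:2]1C=O`. Three of the five belong to one molecule and two to the other.

What does the first molecule bring? `CCOC(=O)[C:8]#[N+:4][O-:5]` brings a chain of three atoms. C8 is triply bonded to N4, and N4 is singly bonded to O5. N4 bears a formal positive charge and O5 a formal negative one. C8 has no hydrogen: its remaining bond goes to the carbonyl carbon of the ethyl ester group.

What does the second molecule bring? `C/[CH:3]=[CH:2]/C=O` brings the two carbons of its double bond. C3 carries the methyl group and C2 carries the aldehyde group, each carbon also holding one hydrogen, and these two groups are drawn trans across the double bond. The two ends of that bond carry different groups, so the ends of the chain can meet them in two ways.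

Which atoms meet which? The product `CCOC(=O)[C:8]1=[N:4][O:5][C@@H:3](C)[C@@H:2]1C=O` settles this. O5 is bonded to C3, the carbon with the methyl group, and C8 is bonded to C2, the carbon with the aldehyde group.

What happens to the bonds? Two bonds form: C8-C2 and O5-C3. C8-N4 drops to a double bond, and C2-C3 drops to a single bond. N4-O5 is drawn single on both sides. The formal charges on N4 and O5 are absent from the product as drawn, and C3 and C2 are drawn there as stereocentres. The ester, aldehyde and methyl groups stand unchanged on their carbons.

How high is the barrier to this step?

No structure was relaxed in a solvent: each number there rests on single points at the gas-phase geometries and is set against the gas phase; energies are electronic, at B3LYP-D3(BJ)/def2-SVP, the barrier counted from the complex of the two partners; 0.5 kcal/mol or less counts as about the same. The calculation finds a barrier of 14.0 kcal/mol in the gas phase for this step.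

In the conductor-like model acetonitrile lowers the barrier by 0.1 kcal/mol and toluene lowers it by 0.1 kcal/mol: both count as about the same as in the gas phase. In SMD acetonitrile lowers the barrier by 0.1 kcal/mol and toluene raises it by 0.3 kcal/mol: both count as about the same as in the gas phase. The conductor-like model and SMD lie within 0.5 kcal/mol of each other in the barrier, for each solvent.

By charge is meant the IAO charge. The labelled atoms are, as drawn, C8, N4 and O5 of the chain and C3 and C2 of the double bond; C8-C2 and O5-C3 form at them, C8-N4 drops to a double bond and C2-C3 drops to a single bond. The labelled atoms bear 0.20 e less charge, whatever its sign, at the transition state than at the reactant end of the path. Take 100 steps computed alike whose labelled atoms bear over 0.10 e less charge, signs aside, at the transition state: acetonitrile in the conductor-like model lowers the barrier in 31 of them, leaves it about the same in 36 and raises it in 33; this step is among the 36 with about the same barrier; in SMD acetonitrile leaves this step's barrier about the same.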